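Look at who sits where in `Br[C:8]([CH:4]=[CH2:1])=[CH2:9].CC(C)(C)C[CH:3]=[O:5]>>CC(C)(C)C[C@H:3]1[CH2:1][CH:4]=[C:8](Br)[CH2:9][O:5]1`. The bromine stands on C8, an inner carbon of the diene, directly beside the methylene end C9. The other methylene end, C1, stands beside C4, which carries a hydrogen. On the partner, the aldehyde carbon C3 carries a hydrogen and a neopentyl group, and O5 is its oxygen. So the carbon bearing the bromine neighbours the carbon that takes the oxygen, and the neopentyl group stands directly on the carbon that takes the methylene end.

The step drawn here, read from left to right, is a hetero-Diels-Alder reaction of a diene with a heterodienophile.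

Two bonds form, C1-C3 closing one side and C9-O5 closing the other. Reading the drawing, C3-O5 drops to a single bond, as do C1-C4 and C8-C9, while C4-C8 rises to a double bond. The product as drawn is a ring of six atoms, O5, C3, C1, C4, C8 and C9, with the bromine on C8 and the neopentyl group on C3.

The saddle point and the minima on both sides were optimised at B3LYP-D3(BJ)/def2-SVP. At that saddle point the reacting atoms form a ring of six atoms, and the arrangement is exo, with neopentyl as the reference group. The levels M06-2X/6-31G(d) and PBE0-D3(BJ)/def2-TZVP enter as single points on those structures. A barrier quoted in a paper is always a barrier at some level. How far does the number for this step differ from level to level? And how high is it at each of the three? Here the level is B3LYP-D3(BJ)/def2-SVP in the gas phase, energies are told in electronic energy and a barrier is measured from the separated molecules, save where something else is named.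

Take the shifts in the barrier ahead of the barriers themselves. Set against B3LYP-D3(BJ)/def2-SVP, M06-2X/6-31G(d)//B3LYP-D3(BJ)/def2-SVP raises the barrier, counted from the separated molecules, by 1.9 kcal/mol; both barriers are in electronic energy in the gas phase. Next in line, set against B3LYP-D3(BJ)/def2-SVP, PBE0-D3(BJ)/def2-TZVP//B3LYP-D3(BJ)/def2-SVP moves the barrier, counted from the separated molecules, by 0.9 kcal/mol: the two values count as about the same; both barriers are in electronic energy in the gas phase.

Level by level, one set of structures, the saddle point and the minima on both sides as optimised at B3LYP-D3(BJ)/def2-SVP, gives a barrier in electronic energy above the separated molecules in the gas phase of 21.9 kcal/mol at B3LYP-D3(BJ)/def2-SVP, 23.8 kcal/mol at M06-2X/6-31G(d) and 22.8 kcal/mol at PBE0-D3(BJ)/def2-TZVP.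

Now the reaction energies, from the starting molecules across to the ring. The calculation arrives at a -28.2 kcal/mol reaction energy between the separate, relaxed molecules of the two sides, in electronic energy at B3LYP-D3(BJ)/def2-SVP in the gas phase. The two single points bring a -34.4 kcal/mol reaction energy between the separate, relaxed molecules of the two sides, in electronic energy at M06-2X/6-31G(d)//B3LYP-D3(BJ)/def2-SVP in the gas phase, and then a -31.3 kcal/mol reaction energy between the separate, relaxed molecules of the two sides, in electronic energy at PBE0-D3(BJ)/def2-TZVP//B3LYP-D3(BJ)/def2-SVP in the gas phase.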